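Which way round does this diene add to this aldehyde, and what does each way need?

Start with what all the routes share. Each one begins from the same two molecules, the diene `CC[C:3]([C:1](C)=[CH2:8])=[CH2:7]` and the aldehyde `FC(F)C[CH:2]=[O:6]`. The ends of the diene are C8 and C7. C1, joined to C8, carries the methyl group, and C3, joined to C7, carries the ethyl group. The aldehyde offers C2 and O6, and C2 also carries a difluoroethyl chain. In every route the two diene ends bond to the two aldehyde atoms, and a six-membered ring closes that holds one oxygen atom. C1-C3 rises to a double bond, while C8-C1 and C3-C7 drop to single bonds. C2-O6 drops to a single bond as well.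

Now the fork. One route as drawn is `CC[C:3]([C:1](C)=[CH2:8])=[CH2:7].FC(F)C[CH:2]=[O:6]>>CC[C:3]1=[C:1](C)[CH2:8][C@@H:2](CC(F)F)[O:6][CH2:7]1`. There C8-C2 forms and C7-O6 forms, giving `CC[C:3]1=[C:1](C)[CH2:8][C@@H:2](CC(F)F)[O:6][CH2:7]1`. This is path 2, the exo path for these two bonds. Path 1 makes the same two bonds by the endo path and gives `CC[C:3]1=[C:1](C)[CH2:8][C@H:2](CC(F)F)[O:6][CH2:7]1`. Paths 3 and 4 swap the ends of the diene: C7-C2 forms and C8-O6 forms, and the oxygen atom now stands beside the carbon that came from C8. Path 3 is the endo path to `CCC1=C(C)CO[C@@H](CC(F)F)C1`, and path 4 is the exo path to `CCC1=C(C)CO[C@H](CC(F)F)C1`. Whichever way round the diene adds, the products drawn for the endo and exo paths are mirror images, but the hand drawn is arbitrary, and each path gives both enantiomers. On all four, the reacting atoms form a ring of six atoms at the transition state.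

For what comes next, by bond order is meant the Wiberg bond order in the IAO basis, by charge the IAO charge, at B3LYP-D3(BJ)/def2-SVP. That leaves three questions. How far has each new bond come at each transition state? How high is each barrier? Does any one path stand apart from the others?

Follow the new bonds route by route. C8-C2 stands at 49% of its change in bond order at the transition state of path 2, and C7-O6 stands at 33% of its change in bond order. The endo partner looks like this: C8-C2 stands at 49% of its change in bond order at the transition state of path 1, and C7-O6 stands at 32% of its change in bond order. With the ends swapped, C7-C2 stands at 52% of its change in bond order at the transition state of path 3, and C8-O6 stands at 31% of its change in bond order. The remaining route completes the set: C7-C2 stands at 50% of its change in bond order at the transition state of path 4, and C8-O6 stands at 33% of its change in bond order. As for the place of these saddle points along the way, the transition state is central in all four paths.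

Now the heights. Unless something else is named, an energy here is an electronic energy at ωB97M-V/def2-TZVP on geometries from B3LYP-D3(BJ)/def2-SVP in the gas phase and a barrier is counted from the separated molecules. The route drawn above comes to a barrier on path 2 of 23.8 kcal/mol in electronic energy above the separated molecules at ωB97M-V/def2-TZVP//B3LYP-D3(BJ)/def2-SVP in the gas phase. Its endo partner shows a barrier on path 1 of 23.0 kcal/mol in electronic energy above the separated molecules at ωB97M-V/def2-TZVP//B3LYP-D3(BJ)/def2-SVP in the gas phase. With the ends swapped there is a barrier on path 3 of 24.0 kcal/mol in electronic energy above the separated molecules at ωB97M-V/def2-TZVP//B3LYP-D3(BJ)/def2-SVP in the gas phase. The remaining route shows a barrier on path 4 of 24.1 kcal/mol in electronic energy above the separated molecules at ωB97M-V/def2-TZVP//B3LYP-D3(BJ)/def2-SVP in the gas phase.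

Does one path stand apart, then? Look at the two routes that make C8-C2: the barrier in electronic energy above the separated molecules at ωB97M-V/def2-TZVP//B3LYP-D3(BJ)/def2-SVP in the gas phase of path 2 and that of path 1 lie 0.8 kcal/mol apart, which counts as about the same. Path 1 and path 2 lie too close to name a winner. The whole series shows a range of 1.1 kcal/mol between the lowest and the highest value of the barrier in electronic energy above the separated molecules at ωB97M-V/def2-TZVP//B3LYP-D3(BJ)/def2-SVP in the gas phase in the series.

Next, set the routes side by side in pairs. Pair the two exo paths: the barrier in electronic energy above the separated molecules at ωB97M-V/def2-TZVP//B3LYP-D3(BJ)/def2-SVP in the gas phase on path 4, 24.1 kcal/mol, and that on path 2, 23.8 kcal/mol, are about the same. Path 2 against path 3 changes both the bonds and the name: the barrier in electronic energy above the separated molecules at ωB97M-V/def2-TZVP//B3LYP-D3(BJ)/def2-SVP in the gas phase on path 2, 23.8 kcal/mol, and that on path 3, 24.0 kcal/mol, are about the same. Path 1 against path 4 changes both as well: the barrier in electronic energy above the separated molecules at ωB97M-V/def2-TZVP//B3LYP-D3(BJ)/def2-SVP in the gas phase on path 1, 23.0 kcal/mol, is lower than that on path 4, 24.1 kcal/mol.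

And the products? In rising order of the reaction energy in electronic energy between the separate, relaxed molecules of the two sides at ωB97M-V/def2-TZVP//B3LYP-D3(BJ)/def2-SVP in the gas phase: path 3, -31.5 kcal/mol, and path 4, -31.5 kcal/mol, and path 1, -31.0 kcal/mol, and path 2, -31.0 kcal/mol, about the same.

Return to the two new bonds at each saddle point and compare them within each route. C8-C2 is further along than C7-O6 at the transition state of path 2, and at the transition state of path 1, C8-C2 is further along than C7-O6. For the swapped ends, at the transition state of path 3, C8-O6 is less advanced than C7-C2, and at the transition state of path 4, C8-O6 is less advanced than C7-C2.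

What do the diene ends carry? Path 2 gives a charge of -0.30 e on C8 at the transition state of path 2 and a charge of -0.14 e on C7. On path 3, where the ends trade roles, there is a charge of -0.29 e on C7 at the transition state of path 3 and a charge of -0.14 e on C8.

Paths 2 and 1 also have a second pair of values for the reader to set beside the first. One is a barrier on path 2 of 15.8 kcal/mol in electronic energy above the separated molecules at B3LYP-D3(BJ)/def2-SVP in the gas phase. The other is a barrier on path 1 of 17.3 kcal/mol in electronic energy above the separated molecules at B3LYP-D3(BJ)/def2-SVP in the gas phase.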